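What can be read off the drawings before any energy is known? In `CS[c:7]1o[cH:9][cH:5][cH:3]1` a methylthio group sits on C7, next to the ring oxygen, while C9, on the other side of that oxygen, carries only hydrogen. In `C/[CH:6]=[CH:8]/C=O` C6 bears a methyl group and C8 bears the aldehyde group. The product `CS[C@@:7]12O[C@@H:9]([CH:5]=[CH:3]1)[C@@H:8](C=O)[C@@H:6]2C` shows what has to happen. C7-C6 forms and C9-C8 forms. C7-C3 drops to a single bond, C5-C9 drops to a single bond, C6-C8 drops to a single bond, and C3-C5 rises to a double bond. The reacting atoms form a ring of six atoms at the saddle point, which is endo, with the enal s-cis.

How high would the climb be, judged from the drawings alone? The forecaster reasoned that the sulfur group should feed electrons into the diene and ease the climb somewhat. It reasoned that joining C7 to the methyl-bearing C6 would be the electronically poorer pairing, and that the methyl group would make the enal a weaker electrophile. The forecaster concluded that the climb should exceed that of a plain furan with an unsubstituted enal. For the energy of reaction, the forecaster argued that two new single bonds would pay out, but that the furan's lost cyclic stabilisation and the bicyclic frame would take a good part back.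

A number needs its convention: barriers are counted from the separated molecules; unless something else is named they are given in electronic energy, in the gas phase, at ωB97M-V/def2-TZVP//B3LYP-D3(BJ)/def2-SVP. On those terms the saddle point stands at a barrier of 22.9 kcal/mol in electronic energy above the separated molecules at ωB97M-V/def2-TZVP//B3LYP-D3(BJ)/def2-SVP in the gas phase. The blind forecast of 23.0 kcal/mol for the barrier in electronic energy above the separated molecules at ωB97M-V/def2-TZVP//B3LYP-D3(BJ)/def2-SVP in the gas phase came out 0.1 kcal/mol too high, which counts as a hit. The adduct is reached with a reaction energy of -11.7 kcal/mol in electronic energy between the separate, relaxed molecules of the two sides at ωB97M-V/def2-TZVP//B3LYP-D3(BJ)/def2-SVP in the gas phase. As to this second quantity, the blind forecast of -11.0 kcal/mol for the reaction energy in electronic energy between the separate, relaxed molecules of the two sides at ωB97M-V/def2-TZVP//B3LYP-D3(BJ)/def2-SVP in the gas phase came out 0.7 kcal/mol too high, which counts as a hit.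

What does the same saddle point give when only the level is changed? With the geometries kept, the barrier in electronic energy above the separated molecules in the gas phase, always with the saddle point and the minima on both sides as optimised at B3LYP-D3(BJ)/def2-SVP, comes to 18.8 kcal/mol at B3LYP-D3(BJ)/def2-SVP, 18.5 kcal/mol at B3LYP-D3(BJ)/6-31G(d), 19.0 kcal/mol at M06-2X/6-31G(d), 26.2 kcal/mol at ωB97X-D/def2-TZVP and 22.9 kcal/mol at ωB97M-V/def2-TZVP. Each can be held against the geometry's own level. With the other small basis, set against B3LYP-D3(BJ)/def2-SVP, B3LYP-D3(BJ)/6-31G(d)//B3LYP-D3(BJ)/def2-SVP moves the barrier, counted from the separated molecules, by 0.4 kcal/mol, which counts as about the same, both in electronic energy in the gas phase. With another functional, set against B3LYP-D3(BJ)/def2-SVP, M06-2X/6-31G(d)//B3LYP-D3(BJ)/def2-SVP moves the barrier, counted from the separated molecules, by 0.2 kcal/mol, which counts as about the same, both in electronic energy in the gas phase. Finally, set against B3LYP-D3(BJ)/def2-SVP, ωB97X-D/def2-TZVP//B3LYP-D3(BJ)/def2-SVP raises the barrier, counted from the separated molecules, by 7.3 kcal/mol, both in electronic energy in the gas phase.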